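How far along its path from reactant to product does the saddle point of the step below lie, and where does that place the step among others of its class? Take the reactant end of the path, before any bond has started to change: there is one molecule, in which a borane is bound through its boron to the oxygen of a carbonyl compound. The reaction as drawn is `COC[C:9](C1CCC1)=[O+:8][BH3-:7]>>COC[C@@H:9](C1CCC1)[O:8][BH2:7]`. As drawn, from left to right, this step is a hydride shift from boron to carbon in the Lewis adduct of a borane and a carbonyl compound.

The reactant is `[BH3-:7][O+:8]=[C:9](COC)C1CCC1`. B7 carries three hydrogens, one of them H7, and is joined to the carbonyl oxygen O8. O8 bears the formal positive charge and B7 the formal negative charge. O8 is double-bonded to C9, so C9 has three neighbours: O8 and two carbons. One of these two carbons belongs to a cyclobutyl group, which is joined directly to C9. The other is the methylene carbon of a methoxymethyl group, whose ether oxygen stands one atom away from C9 and bears a methyl group. The cyclobutyl ring holds four carbon atoms. C9 carries no hydrogen in this structure.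

Now compare the two sides of the arrow. H7 moves from B7 to C9, two atoms that are both bonded to O8, so it stays within the one molecule. The H7-C9 bond forms and the B7-H7 bond breaks. C9-O8 drops to a single bond. B7-O8 is drawn as a single bond on both sides of the arrow.

The product is `[BH2:7][O:8][C@@H:9](COC)C1CCC1`, and it carries no formal charge. C9 now has four different neighbours: the former H7, O8, the methylene carbon and a carbon of the cyclobutyl ring. It is drawn as a stereocentre with one defined configuration. B7 keeps two hydrogens and its link to O8, and O8 stands between B7 and C9. The methoxymethyl group and the cyclobutyl ring appear unchanged on both sides, and none of their bonds stands among those that change.

At B3LYP-D3(BJ)/def2-SVP in the gas phase: electronic energies, counted from the minimum at the reactant end of the path; a bond's progress is the share made of its change in Wiberg bond order between the path's two ends. The step has a barrier of 12.6 kcal/mol and a reaction energy of -35.2 kcal/mol. At the saddle point H7-C9 measures 2.18 Å (bond order 0.03) and B7-H7 measures 1.23 Å (bond order 0.92). At the saddle point the two forming and breaking bonds have come 4% of their way on the mean; its class, 85 steps computed alike, has a median of 10%, with eight of ten from 4% to 14%: this step lies at the lower edge of that span, within a point of its end. These steps split at their median reaction energy, -37.5 kcal/mol: the more downhill half has its saddle points at a median of 12%, the other half at 10%: 2 points apart, the more downhill half the further along, but step by step the tie is weak (a correlation of -0.16 between reaction energy and progress; short of -0.50): in this class the two halves do not part clearly; this step is of the less downhill half. Its class beside two others computed alike, in the order of their median reaction energies; each gives that median and the median of how far the bonds have come at the saddle points: this step's class, 85 steps: -37.5 kcal/mol, 10%; a rearrangement of an isocyanide to a nitrile, 195 steps: -19.3 kcal/mol, 61%; a loss of dinitrogen from a 2,5-disubstituted tetrazole to a nitrile imine, 215 steps: +18.9 kcal/mol, 68%. Eight of ten or more of the steps of this step's class keep within 6 points of its median; allow for as much on a next step of the class.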